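The forecaster saw the drawn structures, the bonds that change, the level and the medium. It saw no energy, length, bond order or charge from the calculation. The reaction as drawn is `Cl[C:5]1=[CH:2]C[CH:4]=[CH:9]1.FC[CH:8]=[O:7]>>FC[C@@H:8]1[C@@H:4]2C[C@@H:2]([C:5](Cl)=[CH:9]2)[O:7]1`. As drawn, from left to right, this step is a hetero-Diels-Alder reaction of a diene with a heterodienophile. Partner A is `Cl[C:5]1=[CH:2]C[CH:4]=[CH:9]1`, which bears C2, C4, C5 and C9, and partner B is `[O:7]=[CH:8]CF`, which bears O7 and C8.

The structures can be read directly. The five-membered carbon ring of partner A runs through C2, C5, C9, C4 and a methylene carbon that links C4 back to C2. Chlorine stands on C5. The double bonds are drawn at C5-C2 and C4-C9, and C9-C5 is drawn as the single bond between them. Partner B carries the carbonyl group C8-O7, with a fluoromethyl group on C8. Two bonds form: C4-C8 joins the carbonyl carbon to one end of the diene unit, and C2-O7 joins the carbonyl oxygen to the other end. In the drawn product, C4-C9 drops to a single bond, C5-C2 drops to a single bond, C8-O7 drops to a single bond, and C9-C5 rises to a double bond. The product is bicyclic: the methylene carbon bridges C2 and C4, O7 and C8 make up a second bridge, and C5 and C9 make up the third.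

The forecaster reasoned that the fluoromethyl group would draw electron density from C8 and make the aldehyde a somewhat better electrophile. The forecaster judged that the lone pairs and the inductive pull of the chlorine on C5 should partly cancel. It thought that the ring of partner A would already hold the diene unit in a reactive shape. From these points the forecaster inferred a figure for the barrier. The forecaster reasoned that C8 would be the electrophilic site and that O7 would be the nucleophilic end of the carbonyl group. It reasoned that C4-C8 should be the more developed bond at the transition state because O7 should stay only weakly engaged at that point. It guessed a length for C4-C8 and a noticeably longer one for C2-O7. The forecaster concluded that the transition state should be central because bond formation would be incomplete and the diene only partly distorted.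

Now the calculation. Unless the sentence names something else, read every energy as electronic energy at ωB97M-V/def2-TZVP on geometries from B3LYP-D3(BJ)/def2-SVP in the gas phase and every barrier as measured from the separated molecules. Between the two ends of the step lies a reaction energy that comes to -14.2 kcal/mol in electronic energy between the separate, relaxed molecules of the two sides at ωB97M-V/def2-TZVP//B3LYP-D3(BJ)/def2-SVP in the gas phase. The climb to the transition state comes out as a barrier of 19.7 kcal/mol in electronic energy above the separated molecules at ωB97M-V/def2-TZVP//B3LYP-D3(BJ)/def2-SVP in the gas phase. The blind forecast of 26.0 kcal/mol for the barrier in electronic energy above the separated molecules at ωB97M-V/def2-TZVP//B3LYP-D3(BJ)/def2-SVP in the gas phase was 6.3 kcal/mol too high.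

The transition state is exo, and its reacting atoms form a ring of six atoms: C2, C5, C9, C4, C8 and O7. The optimised structure has C4-C8 measuring 1.96 Å at the transition state. The forecast of 2.05 Å for C4-C8 was 0.09 Å too long, which counts as a hit. On the oxygen side, the same structure has C2-O7 measuring 2.11 Å. The forecast of 2.35 Å for C2-O7 was 0.24 Å too long. The path ends with C4-C8 measuring 1.56 Å at the product end of the path and C2-O7 measuring 1.45 Å.

Frontier orbitals and the flow of charge come next. The gap from the HOMO of partner B to the LUMO of partner A at B3LYP-D3(BJ)/def2-SVP, 6.6 eV, is larger than the gap from the HOMO of partner A to the LUMO of partner B at B3LYP-D3(BJ)/def2-SVP, 4.9 eV. Bond orders are Wiberg bond orders in the IAO basis and charges are IAO charges, at B3LYP-D3(BJ)/def2-SVP. Between the molecules, partner A has given up 0.27 e of charge at the transition state, and partner B has taken up 0.27 e of charge at the transition state.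

The remaining question concerns the look of the transition state. For the two new bonds, the bond order of C4-C8 at the transition state, 0.51, is larger than that of C2-O7, 0.32. C4-C8 has covered 53% of the way to its product bond order at the transition state, and C2-O7 has covered 35% of the way to its product bond order. On average the two forming bonds stand at 44% of their change in bond order. Within the ring of partner A, the structure has a C9-C5 bond order of 1.42, a C4-C9 bond order of 1.32 and a C5-C2 bond order of 1.39. The carbonyl group of partner B has a C8-O7 bond order of 1.40. The two new bonds are related by a synchronicity of 0.80 at the transition state. The path has a single stage. The blind forecast that the transition state would be central holds: the transition state is central.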